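`[BH3-:7][NH3+:3].C[C:6](C)=[N:8]c1ccc(C#N)cc1`

Two methyl groups sit on C6 of the imine `C[C:6](C)=[N:8]c1ccc(C#N)cc1`, and N8 bears a benzene ring with a cyano group at the ring position para to N8. In the amine borane `[BH3-:7][NH3+:3]`, B7 bears three hydrogens and N3 bears three hydrogens. The labelled reaction is `[BH3-:7][NH3+:3].C[C:6](C)=[N:8]c1ccc(C#N)cc1>>[BH2:7][NH2:3].C[CH:6](C)[NH:8]c1ccc(C#N)cc1`. As drawn, from left to right, this step is a transfer of two hydrogens from an amine borane to an imine.

In the amine borane, a single bond joins B7 and N3, and the drawn formal charges are negative on B7 and positive on N3. H7 is one of the three hydrogens on B7, and H3 is one of the three hydrogens on N3. In the imine, a double bond joins C6 and N8, and neither of these two atoms bears a hydrogen. Two bonds break in this step: B7-H7 and H3-N3. Two bonds form: H7-C6 and H3-N8. H7 thus passes from boron to carbon, and H3 passes from one nitrogen to the other. C6-N8 drops to a single bond. B7-N3 is drawn as a single bond on both sides of the reaction. In the amine product, C6 now bears two methyl groups, the former H7 and N8, while N8 now bears C6, the cyanophenyl ring and the former H3. In the boron-nitrogen product, B7 and N3 each now bear two hydrogens, and both atoms are drawn neutral.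

On geometries from B3LYP-D3(BJ)/def2-SVP throughout: electronic energies in the gas phase, with barriers from the separated molecules. At M06-2X/def2-TZVP this step's barrier is 12.6 kcal/mol, at ωB97M-V/def2-TZVP 14.7 kcal/mol: a move by +2.1 kcal/mol. For that change the class's median is +1.5 kcal/mol over 44 steps computed alike; eight of ten lie between +0.8 kcal/mol and +2.1 kcal/mol; this step lies at the upper edge of that span. What to allow for on a next step of this class computed alike: 0.7 kcal/mol around the barrier at M06-2X/def2-TZVP with the class's median added, as in eight of ten or more of these steps. Tried on this step: 14.1 kcal/mol expected, 14.7 kcal/mol found at ωB97M-V/def2-TZVP: off by 0.6 kcal/mol, inside the allowance.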